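Two bonds have to be made in `C=CC[N+:9](=[CH2:8])[O-:1].CC[C:3]#[C:4]C>>C=CC[N:9]1[CH2:8][C:4](C)=[C:3](CC)[O:1]1`: C8-C4 and O1-C3. As drawn, from left to right, this step is a 1,3-dipolar cycloaddition of a nitrone to an alkyne. The nitrone `C=CC[N+:9](=[CH2:8])[O-:1]` carries its formal positive charge on N9 and its formal negative charge on O1. Besides O1, N9 bears an allyl group and the methylene carbon C8, to which it is joined by a double bond. The alkyne `C[C:4]#[C:3]CC` has its triple bond between C3 and C4, with an ethyl group on C3 and a methyl group on C4. The new C8-C4 bond joins the methylene end of the nitrone to the methyl-bearing carbon of the alkyne, and the new O1-C3 bond joins the nitrone oxygen to the ethyl-bearing carbon. C8-N9 drops to a single bond, and C4-C3 drops to a double bond. The product `C=CC[N:9]1[CH2:8][C:4](C)=[C:3](CC)[O:1]1` bears no formal charge on N9 or O1. Its ring holds five atoms, in the sequence N9, C8, C4, C3, O1, and the allyl group stands on the ring nitrogen N9. A barrier is counted from the separated molecules; all barriers rest on electronic energies from B3LYP-D3(BJ)/def2-SVP; the geometries are those optimised in the gas phase, and a solvent model enters by single-point energies on them. This step has a barrier of 9.5 kcal/mol in the gas phase and one of 13.1 kcal/mol in a conductor-like polarizable continuum model of acetonitrile: the change of medium shifts the barrier by +3.6 kcal/mol. Among the steps counted for the class, 473 in all, this change of medium moves the barrier by +3.8 kcal/mol in the median; +2.3 kcal/mol to +5.1 kcal/mol covers eight of ten steps; this step, itself counted, lies within that span. Should a further step of the class come up, the barrier in the conductor-like model of acetonitrile is estimated as the one in the gas phase plus 3.8 kcal/mol; the margin that goes with the estimate is 1.5 kcal/mol, the farthest that the span runs from its median; no error of a continuum model is in that margin, only the spread of the shift. On the present step 9.5 kcal/mol plus 3.8 kcal/mol comes out at 13.3 kcal/mol, and the calculation in the conductor-like model of acetonitrile has 13.1 kcal/mol; the two lie 0.2 kcal/mol apart, inside the margin; the barrier in the gas phase, left as it is, lies 3.6 kcal/mol from the value computed in the conductor-like model of acetonitrile.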